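`CO[C@@H:2]1[CH:1]=[C:6](c2ccoc2)[C:3]1=O`

What sits on or next to the reacting atoms? You find a methoxy group on C2 and a furan ring on C6: `CO[C@@H:2]1[CH:1]=[C:6](c2ccoc2)[C:3]1=O>>CO/[CH:2]=[CH:1]\[C:6](c1ccoc1)=[C:3]=O`. As drawn, from left to right, this step is an electrocyclic ring opening of a cyclobutenone to a vinylketene. What is the reactant, then? It is a ring of four carbons, C1, C2, C3 and C6. C3 is the carbonyl carbon, bonded to C2 and C6. C2 also carries one hydrogen and is a stereocentre as drawn. C1 carries one hydrogen and is joined to C6 by the ring's double bond. And the product? You now read an open chain, running from the methoxy oxygen through C2, C1 and C6 to C3 and its oxygen. Which bonds change on the way? C3-C2 breaks. C6-C1 drops to a single bond. C3-C6 rises to a double bond, which gives C3 two double bonds, one to C6 and one to its oxygen. C1-C2 rises to a double bond as well, and the drawing places the methoxy oxygen and C6 cis across it. A barrier is counted from the reactant at its lowest located minimum; the structures are the gas-phase ones throughout, and a solvent model is laid on them in single-point calculations; the barriers told here are electronic energies, all at B3LYP-D3(BJ)/def2-SVP. This step has a barrier of 33.6 kcal/mol in the gas phase and one of 33.8 kcal/mol in a conductor-like polarizable continuum model of acetonitrile, and the shift is +0.2 kcal/mol. Across the 919 steps counted in this class, the shift of the barrier has +1.4 kcal/mol as its median and +0.4 kcal/mol to +2.1 kcal/mol as the span of eight in ten; this step belongs to those counted and lies below that span. When a further step of the class is taken up, the barrier in the gas phase plus 1.4 kcal/mol serves as the estimate of the one in the conductor-like model of acetonitrile, in most cases within 1.0 kcal/mol, the farthest that the span runs from its median; what the margin covers is the shift's spread among the counted steps, not a model's error; with 1.0 kcal/mol of margin on 1.4 kcal/mol, eight cases of ten share the sign of the shift, while its size runs from +0.4 kcal/mol to +2.1 kcal/mol. With this step's own numbers the rule reads 33.6 kcal/mol plus 1.4 kcal/mol, or 35.0 kcal/mol; computed in the conductor-like model of acetonitrile, the barrier is 33.8 kcal/mol, so that 1.2 kcal/mol lies between the two, outside the margin; the barrier in the gas phase, left as it is, lies 0.2 kcal/mol from the value computed in the conductor-like model of acetonitrile: nearer than the rule's estimate.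

How often such an estimate holds was counted on some computed cases of the class; for further cases it may hold less often.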